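`C[N-:5][N+:8]#[C:1]C(F)(F)F.COC[C:6]#[CH:9]`

The ring of atoms in which the bonds change holds five reacting atoms at the saddle point, C1, N8, N5, C9 and C6, in the reaction `C[N-:5][N+:8]#[C:1]C(F)(F)F.COC[C:6]#[CH:9]>>COC[c:6]1[c:1](C(F)(F)F)[n:8][n:5](C)[cH:9]1`. The step drawn here, read from left to right, is a 1,3-dipolar cycloaddition of a nitrile imine to an alkyne.

What does the nitrile imine bring to that ring? In `C[N-:5][N+:8]#[C:1]C(F)(F)F` a chain of three atoms runs from N5 through N8 to C1. N5 bears a methyl group and the formal negative charge. N8 stands between the two ends, bears the formal positive charge and carries no group of its own. C1 bears the trifluoromethyl group. N8-N5 is drawn as a single bond and C1-N8 as a triple bond.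

What does the alkyne bring? In `COC[C:6]#[CH:9]` the two reacting atoms are the carbons of the triple bond C6-C9. C9 is the terminal carbon and bears a hydrogen. C6 bears a methoxymethyl group, whose methylene carbon links C6 to the ether oxygen and its methyl group.

Which atom meets which? The carbon end of the nitrile imine meets the inner carbon of the alkyne: C1-C6 forms. The nitrogen end meets the terminal carbon: N5-C9 forms. Two bonds form in this one step, and the drawn multiple bonds give way to the new ring. C1-N8 drops to a double bond. C6-C9 drops to a double bond.

What is new in the product? The structure `COC[c:6]1[cH:9][n:5](C)[n:8][c:1]1C(F)(F)F` has a five-membered ring with two adjacent nitrogen atoms, and both formal charges are gone. N5 now bears its methyl group and C9, while C6 bears its methoxymethyl group and C1.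

B3LYP-D3(BJ)/def2-SVP, gas phase, for energies, geometries and harmonic frequencies alike; in this class two molecules meet at the saddle point, and both barriers count from the separated molecules. Vibrations keep half a quantum each even at absolute zero: the zero-point energy; its change on the way to the saddle point goes into the barrier. This reaction's barrier: 2.4 kcal/mol in electronic energy, 3.1 kcal/mol with zero-point energy; the correction is +0.7 kcal/mol. Four in five of 108 counted reactions of the class show a correction from +0.5 kcal/mol to +1.1 kcal/mol, median +0.8 kcal/mol. For a further reaction of the class: its electronic barrier plus 0.8 kcal/mol, margin 0.3 kcal/mol: enough in at least four of five counted reactions. Here: 3.2 kcal/mol by the sum, 3.1 kcal/mol by the calculation: 0.1 kcal/mol apart, inside the margin.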